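Let us put `N[C:9]1=[CH:3]O[CH2:4][C:7]([NH2:6])=[CH:1]1` on the board and read off what sits where. It is a six-membered ring holding one oxygen. C4 is a methylene group, bonded on one side to the ring oxygen and on the other to C7. C7 carries the amino nitrogen N6 and is drawn with a double bond to C1. C1 is a ring carbon bearing one hydrogen, and it links C7 to C9. C9 carries the second amino group and is drawn with a double bond to C3, and C3 in turn is bonded to the ring oxygen. The oxygen thus stands between C3 and C4.

Now the product, `N/[C:9]([CH:3]1O[CH2:4]1)=[CH:1]/[C-:7]=[NH2+:6]`. The oxygen, C3 and C4 make up a three-membered ring, and that ring hangs on C9. What was the ring is an open chain running from C9 through C1 to C7 and N6, with a formal negative charge drawn on C7 and a formal positive charge on N6. So the methylene carbon moves from one neighbour to another: C4-C7 breaks and C4-C3 forms. In the drawing, C9-C3 drops to a single bond, C9-C1 rises to a double bond, C7-C1 drops to a single bond, and C7-N6 rises to a double bond.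

What do we want to know? How high is the climb? Where on the path does the transition state lie? How long are the two bonds to C4 near the start of the change and near its end?

We fix our conventions once: the level is B3LYP-D3(BJ)/def2-SVP in the gas phase and the energies are given in electronic energy, unless something else is named; a barrier is counted from the minimum at the reactant end of the path. Also, by bond order is meant the Wiberg bond order in the IAO basis, by charge the IAO charge.

We start near the reactant end and look at C4 and its two partners. In the calculation, 24% into the stretch of the path in which the bonds change, the electronic energy at B3LYP-D3(BJ)/def2-SVP in the gas phase stands at 48.9 kcal/mol above the minimum at the reactant end of the path; C4-C3 is 2.12 Å long (bond order 0.06), C4-C7 is 1.95 Å long (0.78).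

Next we ask for the top of the path. As for its position, the transition state comes at 68% of the stretch of the path in which the bonds change. The computed climb to it is a barrier of 86.8 kcal/mol in electronic energy above the minimum at the reactant end of the path at B3LYP-D3(BJ)/def2-SVP in the gas phase. On the same geometries a second treatment of the energy yields a barrier of 88.6 kcal/mol in electronic energy above the minimum at the reactant end of the path at ωB97M-V/def2-TZVP//B3LYP-D3(BJ)/def2-SVP in the gas phase.

Beyond the top, we look at C4 once again, now close to the product end, where the three-membered ring of the drawing is what we want to see. There, 96% into the stretch of the path in which the bonds change, the electronic energy at B3LYP-D3(BJ)/def2-SVP in the gas phase stands at 73.6 kcal/mol above the minimum at the reactant end of the path; C4-C3 is 1.51 Å long (bond order 0.93), C4-C7 is 2.43 Å long (0.08).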